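Notes on this step, as drawn: `c1ccc2c(c1)cc(cc2)[C@@H]1Oc2c(C([C:3]1=[CH2:9])=O)cccc2.C[CH:8]C>>O1c2ccccc2C([C:3]([C@@H]1c1ccc2ccccc2c1)[CH2:9][CH:8](C)C)=O`

Groups on the alkene side: C9 is a methylene carbon with two hydrogens and a double bond to C3. C3 is a ring atom. Its two ring neighbours are the carbonyl carbon and a ring carbon that carries the ring oxygen, a hydrogen and a naphthyl group. On the other partner, C8 carries one hydrogen, two methyl groups and the unpaired electron.

In kind, the step is an addition of a carbon radical to the methylene carbon of an alkene that bears a carbonyl group.

Bond bookkeeping: one bond forms, C9-C8. C9-C3 becomes single. In the product as drawn, C3 is the radical centre and C9 carries the isopropyl group.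

Things to pin down: how long is the forming bond at the transition state? Does C9-C3 there sit nearer its alkene length or its single-bond length?

Geometry now. The alkene carries C9-C3 at 1.33 Å at the path's reactant end. The calculation finds a C9-C3 separation of 1.34 Å in the transition structure, alongside C9-C8 measuring 2.40 Å at the saddle. The product radical shows C9-C3 at 1.48 Å at the path's product end and C9-C8 measuring 1.55 Å at the path's product end.

Now the energy questions: how large is the barrier, and what is the energy change for the whole step?

Energies and structures stem from OrbMol v2 (a neural network potential). Barriers count from the complex of the two partners, as gas-phase electronic energy.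

For this addition, the calculation arrives at a barrier of 1.7 kcal/mol. For the step as a whole there is a -31.6 kcal/mol reaction energy between the path's two minima. Only one starting arrangement and conformer of the partners was followed. The potential mimics ωB97M-V/def2-TZVPD.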